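`N#C[C:7]1=[CH:5]C[CH:8]=[CH:1]1.N#C[C:9]#[C:4]C#N`

Cyano groups stand on three of the reacting carbons, C7, C9 and C4, in the reaction as drawn: `N#C[C:7]1=[CH:5]C[CH:8]=[CH:1]1.N#C[C:9]#[C:4]C#N>>N#C[C:7]1=[CH:1][C@@H:8]2C[C@H:5]1[C:9](C#N)=[C:4]2C#N`. As drawn, from left to right, this step is a Diels-Alder reaction with an alkyne as the dienophile.

What is each molecule? The diene `N#C[C:7]1=[CH:5]C[CH:8]=[CH:1]1` is a five-membered carbon ring. Its double bonds are C5-C7 and C1-C8, and the single bond C7-C1 joins them. A methylene carbon closes the ring between C5 and C8. C7 bears the cyano group, while C1, C5 and C8 bear one hydrogen each. The dienophile `N#C[C:9]#[C:4]C#N` has the triple bond C9-C4, and each of its two carbons bears a cyano group and nothing else.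

Which atoms meet? C5 and C8 are the ends of the diene, and C9 and C4 are the carbons of the triple bond. Two bonds form: C5-C9 and C8-C4. At the saddle point, the reacting atoms C5, C7, C1, C8, C4 and C9 form a ring of six atoms.

What happens to the bonds already there? C5-C7 drops to a single bond, and C1-C8 drops to a single bond. C7-C1 rises to a double bond. C9-C4 drops from a triple to a double bond.

What is new in the product `N#C[C:7]1=[CH:1][C@@H:8]2C[C@H:5]1[C:9](C#N)=[C:4]2C#N`? It is bicyclic. C5 and C8 are now bridgeheads, each with one hydrogen, and three bridges link them: the methylene carbon, the pair C7 and C1 with their double bond, and the pair C9 and C4 with theirs. Of the alkene carbons, C7, C9 and C4 each bear a cyano group, and C1 bears a hydrogen.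

On geometries from B3LYP-D3(BJ)/def2-SVP throughout: electronic energies in the gas phase, with barriers from the separated molecules. 10.0 kcal/mol at B3LYP-D3(BJ)/def2-SVP, 12.1 kcal/mol at B3LYP-D3(BJ)/def2-TZVP: this step's barrier moves by +2.1 kcal/mol between the two. The 78 steps of its class computed alike show +2.5 kcal/mol in the median for that change, eight of ten between +1.6 kcal/mol and +3.1 kcal/mol: this step lies inside that span. The barrier at B3LYP-D3(BJ)/def2-SVP with the class's median added came within 0.9 kcal/mol of the barrier at B3LYP-D3(BJ)/def2-TZVP in eight of ten or more of these steps: allow for as much on a next step of the class. This step's own sum, 12.5 kcal/mol, misses its barrier at B3LYP-D3(BJ)/def2-TZVP by 0.4 kcal/mol: within the allowance; taken as it is, the barrier at B3LYP-D3(BJ)/def2-SVP misses that at B3LYP-D3(BJ)/def2-TZVP by 2.1 kcal/mol; this step is itself among the 78 steps counted.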